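The reaction as drawn is `[CH3:1][OH:5].COC[C:7](c1ccccc1)=[O:4]>>[CH2:1]=[O:5].COC[C@@H:7](c1ccccc1)[OH:4]`. On the left, C1 is the carbon of methanol: it bears O5 and H1, and O5 bears H5. C7 is the carbonyl carbon of the ketone, double-bonded to O4, with a phenyl ring and a methoxymethyl group as its two other neighbours.

As drawn, from left to right, this step is an uncatalysed transfer of two hydrogens from an alcohol to a carbonyl group.

Which bonds must change? H1 leaves C1 for C7 and H5 leaves O5 for O4, so H1-C7 and H5-O4 form while H1-C1 and O5-H5 break. C7-O4 drops to a single bond and C1-O5 rises to a double bond. The products are formaldehyde and a secondary alcohol with C7 as a stereocentre.

How costly should this step be? The forecaster reasoned that a double transfer with no metal or acid to polarize the carbonyl would be expensive. It expected the shift of H1 to be the hard part. The forecaster argued that the carbon-hydrogen bond of the alcohol would resist, and that conjugation with the phenyl ring would make C7 a poorer target.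

How should the two hydrogens move? The forecaster pictured H5 already close to O4 in the complex of the two partners. H5-O4 should then tighten from the outset, before O5-H5 has stretched appreciably. The forecaster reasoned that the motions of H1 and H5 would be coupled in one transition state. That transition state should be central, and the path should run in a single continuous stage.

In the calculation, energies are given in electronic energy at B3LYP-D3(BJ)/def2-SVP in the gas phase and a barrier is counted from the complex of the two partners, unless something else is named. Bond orders are Wiberg bond orders in the IAO basis and charges are IAO charges.

How many stages does the path pass through? The blind forecast that the path would run in one stage holds: the path has a single stage.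

Where does the transition state lie? The transition state lies at 45% of the stretch of the path in which the bonds change. Look at H1 and H5 there: at 45% of the stretch of the path in which the bonds change, the electronic energy at B3LYP-D3(BJ)/def2-SVP in the gas phase is 32.9 kcal/mol above the complex of the two partners, with H1-C7 at 1.35 Å (bond order 0.44), H5-O4 at 1.14 Å (0.49), H1-C1 at 1.33 Å (0.47), O5-H5 at 1.25 Å (0.38). The blind forecast that the transition state would be central holds: the four forming and breaking bonds have made 53% of their change in bond order at the transition state, on average: by that measure (under 40% early, over 60% late) it is central; where it lies on the way, in per cent of the stretch, is another measure.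

How high is the climb? The calculation gives a barrier of 37.3 kcal/mol at ωB97M-V/def2-TZVP//B3LYP-D3(BJ)/def2-SVP in the gas phase, in electronic energy, above the complex of the two partners. The path's own profile has a barrier of 32.9 kcal/mol at B3LYP-D3(BJ)/def2-SVP in the gas phase, in electronic energy, above the complex of the two partners. The blind forecast of 38.0 kcal/mol for the barrier in electronic energy above the complex of the two partners at B3LYP-D3(BJ)/def2-SVP in the gas phase lies 5.1 kcal/mol over the calculated value.

Do the bonds change together or one after the other? Along the path H5-O4 and H1-C7 change together. On the motion of H5, the blind forecast that H5-O4 would change before O5-H5 along the path stays open: the calculation does not settle it.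

Then look again at H1 and H5: at 96% of the stretch of the path in which the bonds change, the electronic energy at B3LYP-D3(BJ)/def2-SVP in the gas phase is 20.4 kcal/mol above the complex of the two partners, with H1-C7 at 1.11 Å (bond order 0.83), H5-O4 at 0.98 Å (0.78), H1-C1 at 1.81 Å (0.08), O5-H5 at 1.74 Å (0.09). The point at 96% of that stretch is not the path's end: its energy stands 12.0 kcal/mol above the minimum at the product end of the path. The calculation finds an 8.4 kcal/mol reaction energy at B3LYP-D3(BJ)/def2-SVP in the gas phase, in electronic energy, between the minima at the two ends of the path.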